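`COCC(COC)[S@@H+:3][SiH2-:5]>>COCC(COC)[S:3][SiH3:5]`

`Clc1cccc(C(c2cccc(Cl)c2)[S@H+:3][SiH2-:5])c1>>Clc1cccc(C(c2cccc(Cl)c2)[S:3][SiH3:5])c1`

The two reactions shown share their class: either one, taken from left to right as drawn, is a shift of a hydrogen from sulfur to silicon in the Lewis adduct of a silylene with a single thiol molecule, the second half of the insertion into the S-H bond, computed in the gas phase.

The methoxymethyl member and the 3-chlorophenyl member share one reacting core: a sulfur, S3, a silicon, Si5, and a hydrogen, H3. On the left-hand side of each reaction, S3 carries a formal positive charge and has three neighbours: H3, Si5 and a carbon that bears one hydrogen of its own and the two groups that give each member its name. Si5 carries a formal negative charge and two hydrogens. On the right-hand side both charges are gone: S3 is a neutral sulfur with two neighbours, that same carbon and Si5, and Si5 has three hydrogens, the former H3 among them. The right-hand side has one bond that the left-hand side lacks, Si5-H3. One bond is gone, S3-H3.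

The one change from member to member is the group on that carbon, which appears twice in each molecule. In the methoxymethyl member, the carbon carries two methoxymethyl groups, each a methylene joined to an oxygen that ends in a methyl. In the 3-chlorophenyl member, it carries two benzene rings, each with a chlorine at the meta position to the ring carbon attached to that carbon. On both sides of each reaction, these groups stand on no atom whose bonds change: one atom, the carbon, separates them from S3, and two atoms separate them from Si5.

Which member has the lower, that is the more negative, reaction energy is said only for differences above 1.0 kcal/mol; gas phase and electronic energy are common to the four reaction energies; the structures of reactants and products were optimised once, at B3LYP-D3(BJ)/def2-SVP, and both levels use them; for both members the reaction energy is taken between the reactant and the product, each at its lowest located minimum, right-hand side less left-hand side.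

The methoxymethyl member has a reaction energy of -45.4 kcal/mol at M06-2X/def2-TZVP, the 3-chlorophenyl member one of -46.5 kcal/mol: a difference of 1.1 kcal/mol, and the 3-chlorophenyl member lies lower.

At ωB97M-V/def2-TZVP the reaction energy of the methoxymethyl member is -44.9 kcal/mol and that of the 3-chlorophenyl member -45.9 kcal/mol; the two differ by 1.0 kcal/mol: too close to call.

Run the 3-chlorophenyl member's reaction forwards and the methoxymethyl member's backwards, on paper: the energy of that exchange is the 3-chlorophenyl member's reaction energy less the methoxymethyl member's.

Putting ωB97M-V/def2-TZVP in place of M06-2X/def2-TZVP shifts the methoxymethyl member's reaction energy by +0.5 kcal/mol and the 3-chlorophenyl member's by +0.6 kcal/mol; the difference between the two changes by 0.1 kcal/mol, from -1.1 kcal/mol to -1.0 kcal/mol.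

For 123 counted pairs from 117 reactions of the class, by size, reaction energies shift by 0.6 kcal/mol in the median and differences change by 0.1 kcal/mol; eight in ten differences change by no more than 0.3 kcal/mol; of 66 pairs with a lower member at M06-2X/def2-TZVP, that member is still the lower at ωB97M-V/def2-TZVP in 60, the other one in none, and the call is too close in 6; this pair is one of the pairs counted for the class.

Given a further pair from this class, take the difference as it stands at M06-2X/def2-TZVP and use that value at ωB97M-V/def2-TZVP: eight pairs out of ten stay within 0.3 kcal/mol; in 60 of the 66 ranked pairs the lower member stays the same; a difference changes by 0.1 kcal/mol in the median, a reaction energy on its own shifts by 0.6 kcal/mol: at least twice as much; the accuracy of either level is not what these counts test.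

This pair's own difference changes by 0.1 kcal/mol between the two settings, within the rule's 0.3 kcal/mol; at M06-2X/def2-TZVP the lower reaction energy belongs to the 3-chlorophenyl member; at ωB97M-V/def2-TZVP the call is too close.

How often such an estimate holds was counted on some computed cases of the class; for further cases it may hold less often.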